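In `N[C:7]1=[C:8](O)[CH:6]=[C:4]1[C:5]#[CH:2]>>N[C:7]1=[C:8](O)[CH:6]=[C:4]=[C:5]=[CH:2]1`, the bond C7-C2 has to be made and the bond C7-C4 has to be broken. By its class are meant the steps of two public data sets, computed anew, that share its pattern of bonds formed, broken and changed in order between the same elements. The reactant is a four-membered carbon ring made of C7, C8, C6 and C4. Two of its ring bonds are drawn double, C8-C7 and C6-C4, and two are drawn single, C8-C6 and C7-C4. Each ring atom carries one substituent: C7 an amino group, C8 a hydroxyl group, C6 a hydrogen atom and C4 an ethynyl group. That ethynyl group consists of C5, which is bonded to C4, and the terminal carbon C2, which bears a hydrogen atom; C2-C5 is a triple bond. In the reactant, C7 and C2 are three bonds apart along the chain C7, C4, C5, C2. The bond to be broken is the ring bond between the carbon with the amino group and the carbon with the ethynyl group, and the bond to be made joins that same amino-bearing carbon to the end of the ethynyl group. C7 thus exchanges C4 for C2 as a bonding partner in the same step. C4-C5 rises to a double bond, and C2-C5 is drawn as a double bond in the product. The bonds to nitrogen, oxygen and hydrogen stay as drawn, and both species are neutral, so the step is an isomerisation. New in the product is a six-membered carbon ring, closed by C7-C2, with three consecutive double bonds running from C6 through C4 and C5 to C2; C4 and C5 now carry no substituent, and C2 bears C7, C5 and its hydrogen atom. Gas phase, electronic energies, barriers from the minimum at the reactant end of the path; the geometries come from B3LYP-D3(BJ)/def2-SVP. -1.7 kcal/mol: by so much this step's barrier moves from B3LYP/def2-SVP, 64.6 kcal/mol, to B3LYP-D3(BJ)/def2-SVP, 62.9 kcal/mol. That move has a median of -0.9 kcal/mol in its class (32 steps computed alike) and runs from -1.7 kcal/mol to -0.5 kcal/mol in eight of ten: this step lies at the lower edge of that span. In eight of ten or more of these steps the class's median, added to the barrier at B3LYP/def2-SVP, gave the barrier at B3LYP-D3(BJ)/def2-SVP to within 0.8 kcal/mol: on a next step of the class computed alike allow for that much. On this step itself 64.6 kcal/mol with the median added gives 63.7 kcal/mol, 0.8 kcal/mol from the 62.9 kcal/mol at B3LYP-D3(BJ)/def2-SVP: within that allowance; with nothing added the two barriers lie 1.7 kcal/mol apart; this step is itself among the 32 steps counted.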